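How high is the barrier of this step, when one saddle point can be quoted as several different numbers?

Begin with the bonds in `Fc1ccc([N:3]=[N+:7]=[N-:1])cc1.C=CC(=O)[CH:5]=[CH2:6]>>C=CC(=O)[C@H:5]1[N:1]=[N:7][N:3](c2ccc(F)cc2)[CH2:6]1`: N3-C6 and N1-C5 have to be made, and the drawing shows no bond that breaks. C6-C5 drops to a single bond, and N3-N7 drops to a single bond. The atoms N1, N7, N3, C6 and C5 end up in a ring of five atoms. As drawn, from left to right, this step is a 1,3-dipolar cycloaddition of an azide to an alkene.

Now to your question. What does it cost to bring these two molecules to the saddle point? Which kind of energy do we mean, and where does the count start? We need one convention to begin with. What follows is electronic energy at ωB97M-V/def2-TZVP on geometries from B3LYP-D3(BJ)/def2-SVP in the gas phase, with each barrier counted from the separated molecules, wherever nothing else is named. On that footing the step has a barrier that comes to 14.7 kcal/mol in electronic energy above the separated molecules at ωB97M-V/def2-TZVP//B3LYP-D3(BJ)/def2-SVP in the gas phase.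

From here, take the kinds of energy in turn. Next on the ladder comes a barrier that comes to 15.8 kcal/mol in electronic energy with zero-point energy above the separated molecules at ωB97M-V/def2-TZVP//B3LYP-D3(BJ)/def2-SVP in the gas phase. The enthalpy of activation is the enthalpy of the transition state minus the enthalpy of the starting molecules at the same temperature. For this step the calculation reports a barrier that comes to 15.3 kcal/mol in enthalpy above the separated molecules at ωB97M-V/def2-TZVP//B3LYP-D3(BJ)/def2-SVP in the gas phase. The following rung is free energy, where the step carries a barrier that comes to 27.5 kcal/mol in free energy (harmonic, 1 atm) above the separated molecules at ωB97M-V/def2-TZVP//B3LYP-D3(BJ)/def2-SVP in the gas phase.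

Is the treatment of the low modes a further choice? It is, and with it the saddle point has a barrier that comes to 28.9 kcal/mol in free energy (low modes after Grimme, 1 atm) above the separated molecules at ωB97M-V/def2-TZVP//B3LYP-D3(BJ)/def2-SVP in the gas phase. The standard state is the last choice on this ladder. With the other standard state, the harmonic treatment gives a barrier that comes to 25.6 kcal/mol in free energy (harmonic, 1 M) above the separated molecules at ωB97M-V/def2-TZVP//B3LYP-D3(BJ)/def2-SVP in the gas phase. For the low modes, the corresponding figure is a barrier that comes to 27.0 kcal/mol in free energy (low modes after Grimme, 1 M) above the separated molecules at ωB97M-V/def2-TZVP//B3LYP-D3(BJ)/def2-SVP in the gas phase.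

All of these barriers count from the separated molecules. The two partners also form a complex, and that gives us a second starting point. From this zero the calculation has a barrier that comes to 20.2 kcal/mol in electronic energy above the complex of the two partners at ωB97M-V/def2-TZVP//B3LYP-D3(BJ)/def2-SVP in the gas phase. Beside it stands a barrier that comes to 21.9 kcal/mol in free energy (low modes after Grimme, 1 M) above the complex of the two partners at ωB97M-V/def2-TZVP//B3LYP-D3(BJ)/def2-SVP in the gas phase. How far apart do the two zeros lie? Counted from the complex of the two partners the barrier in electronic energy at B3LYP-D3(BJ)/def2-SVP in the gas phase is 7.7 kcal/mol higher than counted from the separated molecules. Keep basis-set superposition in mind: with a double-zeta basis, partners that sit close use each other's basis functions, so the complex and the saddle point both come out a few kcal/mol too low relative to the separated molecules.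

Where does the step lead? The path has a reaction energy of -20.4 kcal/mol in electronic energy between the minima at the two ends of the path at B3LYP-D3(BJ)/def2-SVP in the gas phase. The step shows a reaction energy of -25.1 kcal/mol in electronic energy between the minima at the two ends of the path at ωB97M-V/def2-TZVP//B3LYP-D3(BJ)/def2-SVP in the gas phase.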